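`Fc1c(F)c(F)c([C:5]#[N+:9][S-:7])c(F)c1F.C[C:8]#[C:1]Br>>C[c:8]1[c:5](-c2c(F)c(F)c(F)c(F)c2F)[n:9][s:7][c:1]1Br`

`Fc1c(F)c(F)c([C:5]#[N+:9][S-:7])c(F)c1F.C[C:8]#[C:1]CO>>C[c:8]1[c:5](-c2c(F)c(F)c(F)c(F)c2F)[n:9][s:7][c:1]1CO`

Each of the two reactions drawn here, read from left to right, is a 1,3-dipolar cycloaddition of a nitrile sulfide to an alkyne.

What stays the same in the bromo member and the hydroxymethyl member is the dipole, a nitrile sulfide with a pentafluorophenyl ring on its carbon atom C5. C5 is triply bonded to N9, and N9 is bonded to the terminal sulfur S7; as drawn, N9 bears a formal positive charge and S7 a formal negative one. The partner in each reaction is an internal alkyne with a C8-C1 triple bond, and C8 carries a methyl group in both. Two bonds form in each reaction: C5-C8 and S7-C1. No bond is drawn as breaking. C5-N9 and C8-C1, triple bonds in the reactants, stand as ring bonds in the products, and N9 remains bonded to S7. The one group that is changed sits on C1: the bromo member has a bromine atom there, and the hydroxymethyl member has a hydroxymethyl group, attached through its methylene carbon. C1 is itself a reacting atom, the alkyne carbon that takes up the new bond to S7. Each product is an isothiazole with a five-membered ring. Around that ring run S7, N9, C5, C8 and C1; C5 keeps the pentafluorophenyl ring, C8 the methyl group and C1 the changed group.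

A barrier means, for both members, the height above the separated molecules; the level B3LYP-D3(BJ)/def2-SVP and the gas phase hold for every barrier here; each structure is optimised at B3LYP-D3(BJ)/def2-SVP, and the harmonic frequencies are computed on it at the same level; at 1.0 kcal/mol or less a gap counts as too close to call; zero-point-corrected means that the zero-point energy of the harmonic vibrations is added to the electronic energy.

The barriers in electronic energy are 10.1 kcal/mol for the bromo member and 6.3 kcal/mol for the hydroxymethyl member: the hydroxymethyl member has the lower one, by 3.8 kcal/mol.

For the bromo member the barrier in the zero-point-corrected energy is 10.8 kcal/mol, for the hydroxymethyl member it is 7.3 kcal/mol; between the two lies a gap of 3.5 kcal/mol, the hydroxymethyl member being the lower.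

The bromo member's barrier moves by +0.7 kcal/mol from electronic energy to the zero-point-corrected energy, the hydroxymethyl member's by +1.0 kcal/mol: the gap (the hydroxymethyl member's barrier less the bromo member's) goes from -3.8 kcal/mol to -3.5 kcal/mol and so moves by 0.3 kcal/mol.

Over 312 counted pairs, made of 247 reactions of this class, by size, the median move is 0.4 kcal/mol for a barrier and 0.1 kcal/mol for a gap, and eight gaps of ten move by 0.3 kcal/mol or less; among the 99 pairs with a called gap in electronic energy the order is the same in the zero-point-corrected energy for 96, the other way round for none and too close to call for 3; the count holds this pair too.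

If a further pair of this class is in question, the gap in electronic energy stands for the gap in the zero-point-corrected energy, give or take 0.3 kcal/mol in eight cases of ten; a single barrier is another matter: its median move, 0.4 kcal/mol, is at least twice the gap's, 0.1 kcal/mol; what is counted is how the change of the kind of energy carries through a pair, not the error of the harmonic treatment.

The gap of this pair moves by 0.3 kcal/mol, which lies within the 0.3 kcal/mol of eight in ten; the order of the two holds, with the hydroxymethyl member the lower in electronic energy as in the zero-point-corrected energy.

How often such an estimate holds was counted on some computed cases of the class; for further cases it may hold less often.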